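Start with what you can read off the structures, and take the step as drawn, with its reacting atoms labelled: `C=CC[C@H]1C[C@@H:9]2[CH:1]=[CH:7][C@@:5]1(C(=O)OC)[C:8](=O)[O:2]2>>C=CC[C@H]1C[CH:9]=[CH:1][CH:7]=[C:5]1C(=O)OC.O=[C:8]=[O:2]`. The step drawn here, read from left to right, is a retro-Diels-Alder loss of carbon dioxide from the bicyclic adduct of a 2-pyrone and an alkene. What sits on the reacting atoms? Take C5 in the left-hand structure: it carries no hydrogen, and its four bonds go to C7, C8, the carbonyl carbon of a methyl ester group and a ring carbon that bears an allyl group. C9 carries one hydrogen, and its three other bonds go to O2, C1 and a ring methylene. C5 and C9 are the two bridgeheads of the frame. How many bridges link them? Three: C7 and C1, which each carry one hydrogen and share a double bond; C8 and O2, the lactone bridge, with a carbonyl oxygen on C8; and a saturated bridge made of the ring methylene and the carbon with the allyl group. Any two of these bridges, with the bridgeheads, make a six-membered ring.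

Which bonds have to go? C5-C8 breaks and C9-O2 breaks, and those two bonds are what tie the lactone bridge to the frame. What becomes of that bridge? O2-C8 rises to a double bond, and C8 now bears two double bonds to oxygen: the bridge leaves as carbon dioxide. What happens in the ring that stays? C5-C7 rises to a double bond, C1-C9 rises to a double bond, and C7-C1 drops to a single bond. The new molecule is a six-membered carbocycle with two ring double bonds, its ester group on C5 and one hydrogen on C9, and the allyl group remains on the ring carbon next to C5.

B3LYP-D3(BJ)/def2-SVP for energies, geometries and harmonic frequencies alike, an ideal gas at 298.15 K and 1 atm; in this class one molecule passes through the saddle point, and barriers count from the reactant at its lowest located minimum. A Gibbs free energy of activation adds to the electronic barrier the changes in zero-point energy, thermal enthalpy and, times minus the temperature, entropy. 28.6 kcal/mol in electronic energy, 25.6 kcal/mol in free energy: a correction of -3.0 kcal/mol. One molecule keeps its translation and nearly all its rotation: the entropy term alone comes to -0.9 kcal/mol. Four in five of 59 counted reactions of the class show a correction from -3.6 kcal/mol to -2.7 kcal/mol, median -3.1 kcal/mol; here it lies inside that range. For a further reaction of the class: its electronic barrier less 3.1 kcal/mol, margin 0.5 kcal/mol: enough in at least four of five counted reactions. 28.6 kcal/mol less 3.1 kcal/mol leaves 25.5 kcal/mol; computed: 25.6 kcal/mol; the gap, 0.1 kcal/mol, lies inside the margin. With the geometries unchanged, a better level, ωB97M-V/def2-TZVP, gives this step an electronic barrier of 35.6 kcal/mol.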